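The forecaster could see the drawn structures, the list of bonds that change and the setting of the calculation; it could see no energy, no length and no bond order. The reactant is `C[C:3](=O)[CH:8](N)[CH2:9][OH:2]`. In it the acetyl carbon C3 is bonded to C8, C8 bears the amino group and is bonded to the methylene carbon C9, and C9 bears the hydroxyl oxygen O2. The products are `N[CH:8]=[CH2:9]` and `C[C:3](=O)[OH:2]`. Set side by side, the drawings show what must change. C3-O2 forms. C8-C3 breaks, and C9-O2 breaks. C8-C9, drawn single in the reactant, rises to a double bond in the product. The four reacting atoms C3, C8, C9 and O2 form a ring of four atoms at the saddle point, and the hydrogen on O2 is bonded to O2 in the reactant and in the product alike.

The forecaster reasoned that a four-centre arrangement would align its orbitals poorly, so that the barrier should be high. It thought that some features of the substituents would soften this cost. The forecaster argued that the carbonyl carbon would take up the lone pair of the incoming oxygen readily. In the forecaster's view the amino nitrogen would stabilise whatever character gathers on its carbon neighbour when the acetyl group departs. The forecaster judged that breaking a carbon-carbon and a carbon-oxygen single bond at once, with no catalyst, should all the same be costly, and its barrier was guessed on that reasoning. For the geometry, the forecaster pictured the new carbon-oxygen bond as partly made, and it expected the breaking carbon-oxygen bond to be stretched beyond its normal length. The forecaster concluded that the transition state would be central, since it thought that all the changing bonds would be partly advanced.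

The energies are electronic energies at B3LYP-D3/TZVP in the gas phase, each side as the set optimised it, each molecule on its own: the energies and the saddle point come from the RGD1 data set, which assigned the saddle point to this reaction with a trained classifier and reports no path followed from it at a DFT level. Ours are the bond orders (Wiberg, IAO basis) and the IAO charges, at B3LYP-D3(BJ)/def2-SVP on the set's geometries.

The geometry of the four-membered ring comes next: the calculation gives C3-O2 at 1.64 Å and C8-C3 at 1.91 Å and C9-O2 at 1.95 Å at the transition state. The bond orders at the same geometry describe the ring bond by bond, with a bond order of 0.63 for C3-O2 and a bond order of 1.28 for C8-C9. On the two breaking bonds: the bond order of C8-C3 at the transition state, 0.49, is larger than that of C9-O2, 0.39. On the share of change that each has made: C3-O2 stands at 57% of its change in bond order at the transition state, C8-C3 stands at 48% of its change in bond order, and C9-O2 stands at 60% of its change in bond order. Averaged over the ring, the three forming and breaking bonds have made 55% of their change in bond order on average, and the calculation gives a synchronicity of 0.94 at the transition state. The charges at the two atoms of the new bond are a charge of 0.46 e on C3 at the transition state and a charge of -0.54 e on O2.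

With the geometry described, the question is how high the saddle point stands. The calculation gives a barrier above the reactant that comes to 58.7 kcal/mol. For the two sides of the reaction it gives a reaction energy of 4.3 kcal/mol. For the back reaction it gives a reverse barrier above the separate products that comes to 54.4 kcal/mol.

The verdicts come item by item. On the barrier: the blind forecast of 48.0 kcal/mol for the barrier was 10.7 kcal/mol too low. On the forming bond: the blind forecast of 1.95 Å for C3-O2 at the transition state was 0.31 Å too long. On the breaking carbon-oxygen bond: the forecast of 2.00 Å for C9-O2 was 0.05 Å too long, which counts as a hit. On the position of the saddle point: the blind forecast that the transition state would be central holds: the transition state is central.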